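How far does the barrier of this ring closure differ from one level of theory to another?

Let us start with what the structures show, and only then turn to energies. The step as drawn is `C[C:8](C)=[CH:1]/[C:5](C)=[CH:6]\C>>C[C:8]1(C)[CH:1]=[C:5](C)[C@H:6]1C`. Read along the chain of reacting carbons. C8 stands at one end and carries two methyl groups. Its neighbour C1 carries one hydrogen and lies between C8 and C5. C5 carries one methyl group, and C6, at the other end of the chain, carries one methyl group and one hydrogen. In the reactant, C8 is doubly bonded to C1 and C5 is doubly bonded to C6, with a single bond joining C1 and C5.

The two ends of the chain meet: the new bond C8-C6 forms, so a ring of four carbons closes. In the same step, C5-C6 drops to a single bond, C8-C1 drops to a single bond, and C5-C1 rises to a double bond. At the saddle point, the reacting atoms form a ring of four atoms.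

The saddle point and the minima on both sides were optimised at B3LYP-D3(BJ)/def2-SVP in gas phase. Every other level here is a single point on those structures. What does each of those levels do to the barrier, in which direction and by how much? And what reaction energy does each one give?

From here on, energies are given in electronic energy at B3LYP-D3(BJ)/def2-SVP in the gas phase, unless something else is named, and a barrier is counted from the minimum at the reactant end of the path.

Take the shifts one level at a time. Begin with the level that shares its basis set with the geometry's own. Going from B3LYP-D3(BJ)/def2-SVP to B3LYP/def2-SVP//B3LYP-D3(BJ)/def2-SVP, in electronic energy in the gas phase, moves the barrier, counted from the minimum at the reactant end of the path, by 0.9 kcal/mol, which counts as about the same. The next level differs from the geometry's own in both functional and basis set. Going from B3LYP-D3(BJ)/def2-SVP to M06-2X/def2-TZVP//B3LYP-D3(BJ)/def2-SVP, in electronic energy in the gas phase, raises the barrier, counted from the minimum at the reactant end of the path, by 3.5 kcal/mol. The remaining level uses that same larger basis set with another functional. Going from B3LYP-D3(BJ)/def2-SVP to ωB97M-V/def2-TZVP//B3LYP-D3(BJ)/def2-SVP, in electronic energy in the gas phase, raises the barrier, counted from the minimum at the reactant end of the path, by 1.9 kcal/mol.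

Now the barriers themselves, in the same order, headed by the geometry's own level. Keeping the structures of the saddle point and of the minima on both sides as B3LYP-D3(BJ)/def2-SVP gave them, the barrier in electronic energy above the minimum at the reactant end of the path in the gas phase is 49.1 kcal/mol at B3LYP-D3(BJ)/def2-SVP, 50.0 kcal/mol at B3LYP/def2-SVP, 52.6 kcal/mol at M06-2X/def2-TZVP and 51.0 kcal/mol at ωB97M-V/def2-TZVP.

The two minima remain. The closure of the ring carries a reaction energy of 9.2 kcal/mol in electronic energy between the minima at the two ends of the path at B3LYP-D3(BJ)/def2-SVP in the gas phase. Beside it stands a reaction energy of 9.5 kcal/mol in electronic energy between the minima at the two ends of the path at B3LYP/def2-SVP//B3LYP-D3(BJ)/def2-SVP in the gas phase. Next comes a reaction energy of 9.1 kcal/mol in electronic energy between the minima at the two ends of the path at M06-2X/def2-TZVP//B3LYP-D3(BJ)/def2-SVP in the gas phase. The series closes with a reaction energy of 7.0 kcal/mol in electronic energy between the minima at the two ends of the path at ωB97M-V/def2-TZVP//B3LYP-D3(BJ)/def2-SVP in the gas phase.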